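Of the bonds to be made and broken in `CC[C:7]1=[CH:6][S:2][C@H:4]1C>>CC/[C:7]([CH:6]=[S:2])=[CH:4]\C`, the one to break is S2-C4, and every other change lies in bonds already present. As drawn, from left to right, this step is a four-electron ring opening of a 2H-thiete. The reactant `CC[C:7]1=[CH:6][S:2][C@H:4]1C` is a four-membered ring of S2, C6, C7 and C4, with a double bond between C6 and C7. C7 carries an ethyl group, C6 one hydrogen, and C4, the stereocentre, one hydrogen and a methyl group. In the drawing, C6-C7 drops to a single bond, while S2-C6 rises to a double bond and C7-C4 rises to a double bond. The product `C/[CH:4]=[C:7](/[CH:6]=[S:2])CC` is an open-chain thioaldehyde: S2 is terminal on C6, and C4 bears one hydrogen and a methyl group, the methyl cis to the ethyl group on C7. The geometries come from B3LYP-D3(BJ)/def2-SVP; the barriers, electronic energies in the gas phase, count from the reactant at its lowest located minimum. Between M06-2X/def2-TZVP and ωB97M-V/def2-TZVP this step's barrier moves by -0.2 kcal/mol: from 28.9 kcal/mol to 28.7 kcal/mol. The median move among 106 steps of its class computed alike is 0.0 kcal/mol; eight of ten of those steps lie between -0.2 kcal/mol and +0.6 kcal/mol: this step lies at the lower edge of that span. At 0.0 kcal/mol the class's median move adds little, so the allowance matters most; the ωB97M-V/def2-TZVP barrier of a next step computed alike is estimated from its M06-2X/def2-TZVP barrier by adding the class's median, and 0.6 kcal/mol is the allowance: for eight of ten or more of the counted steps the allowance was enough. By themselves this step's two barriers differ by 0.2 kcal/mol; the sum with the median is 28.9 kcal/mol, 0.2 kcal/mol the distance left: within the allowance. The 106 steps counted include this step.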